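The starting molecule `C/[CH:1]=[CH:4]/O[CH:6]=[O:7]` is an open chain. C1 carries a methyl group and is doubly bonded to C4. C4 is bound to the ester oxygen, and that same oxygen is bound to the formyl carbon C6, whose double bond runs to O7. The product `C[CH:1]1[O:7][CH:6]2O[CH:4]21` contains two fused rings. C1, O7, C6 and C4 make up a four-membered ring, while C4, C6 and the former ester oxygen make up a three-membered one. To get from one structure to the other, C6-C4 forms and C1-O7 forms, C4-C1 drops to a single bond, and C6-O7 drops to a single bond as well. At the transition state the reacting atoms form a ring of four atoms.

From the structures alone, the forecaster reasoned that two small rings sharing an edge would make the product costly. It reasoned that the exchange of two pi bonds for two sigma bonds would bring no compensation, so the transition state should lie late. The forecaster argued that the polarity of the two double bonds would pair like ends with like ends, and that no charge transfer would ease the saddle point. It thought that a thermal addition of this type would be disfavoured by its orbitals too, so a barrier above ordinary pericyclic values was expected. On the sequence, the forecaster judged that the oxygen-to-carbon link would close a loop through the ester oxygen at small cost. It reasoned that the carbon-carbon link would have to pinch the ester oxygen into a small ring, so that this link should complete only afterwards. The forecaster pictured an uneven but continuous passage, and no intermediate was expected.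

Two conventions are needed for the computed path. On energies, what follows is electronic energy at B3LYP-D3(BJ)/def2-SVP in the gas phase wherever nothing else is named, with each barrier counted from the minimum at the reactant end of the path. On bonding, the bond orders are of Wiberg's kind, in the IAO basis.

The place to look is the top of the profile, where the two new contacts across the four-atom ring can be inspected side by side: at 52% of the stretch of the path in which the bonds change the electronic energy at B3LYP-D3(BJ)/def2-SVP in the gas phase is 83.1 kcal/mol above the minimum at the reactant end of the path, with C6-C4 at 1.61 Å (bond order 0.66), C1-O7 at 2.11 Å (0.37). The climb to this point amounts to an 83.1 kcal/mol barrier in electronic energy above the minimum at the reactant end of the path at B3LYP-D3(BJ)/def2-SVP in the gas phase. A single-point energy on the same geometry yields a 79.4 kcal/mol barrier in electronic energy above the minimum at the reactant end of the path at ωB97M-V/def2-TZVP//B3LYP-D3(BJ)/def2-SVP in the gas phase. As to the height, the blind forecast of 65.0 kcal/mol for the barrier in electronic energy above the minimum at the reactant end of the path at B3LYP-D3(BJ)/def2-SVP in the gas phase was 18.1 kcal/mol too low. The blind forecast that the transition state would be late does not hold: judged by how far the bond changes have come, the transition state is central.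

What remains to inspect is the product end of the stretch, again through the same two contacts and the energy that goes with them. There, at 96% of the stretch of the path in which the bonds change the electronic energy at B3LYP-D3(BJ)/def2-SVP in the gas phase is 60.7 kcal/mol above the minimum at the reactant end of the path, with C6-C4 at 1.46 Å (bond order 0.96), C1-O7 at 1.75 Å (0.81).

Regarding the profile as a whole, the blind forecast that the path would run in one stage holds: the path has a single stage. On the sequence of the two new bonds, the calculation supports one statement only: the forecast that C1-O7 would change before C6-C4 along the path has the numbers leaning against it, as they put C6-C4 ahead, though not by enough on every measure for a firm call.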